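`C=C/C=C/[c:9]1o[cH:6][cH:7][cH:3]1.CNC(=O)[CH:2]=[CH2:1]`

Let us start with the ring of six reacting atoms in which the bonds change: C9, C3, C7, C6, C2 and C1. Here is the step as drawn: `C=C/C=C/[c:9]1o[cH:6][cH:7][cH:3]1.CNC(=O)[CH:2]=[CH2:1]>>C=C/C=C/[C@@:9]12O[C@@H:6]([CH:7]=[CH:3]1)[C@H:2](C(=O)NC)[CH2:1]2`. The step drawn here, read from left to right, is a Diels-Alder reaction. Partner A is `C=C/C=C/[c:9]1[cH:3][cH:7][cH:6]o1`, which bears C3, C6, C7 and C9, and partner B is `[CH2:1]=[CH:2]C(=O)NC`, which bears C1 and C2.

Now look at what sits on those atoms. C9 and C6 are both bonded to the ring oxygen, and C9 also carries the open chain with its two double bonds. C2 carries the methylcarbamoyl group, and C1 is a methylene end. What has to change? Two bonds form, C9-C1 and C6-C2. C3-C7 rises to a double bond. C9-C3 drops to a single bond, C7-C6 drops to a single bond, and C1-C2 drops to a single bond. So you have three questions to carry forward. Does one new bond run ahead of the other? Which partner gives electrons? And what does bending each partner into shape cost?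

Go to the saddle point, the exo transition state. It has a single imaginary frequency of 542i cm-1. The two new bonds there show lengths of 2.05 Å for C9-C1 and 2.09 Å for C6-C2 at the transition state. How far has each come? Throughout, by bond order is meant the Wiberg bond order in the IAO basis, by charge the IAO charge. The optimised structure has a bond order of 0.48 for C9-C1 at the transition state and a bond order of 0.45 for C6-C2. On average the two forming bonds stand at 50% of their change in bond order, and this is a central transition state. Does one bond run ahead, then? Along the path C9-C1 and C6-C2 change together, and the path runs in one stage.

Which way does the charge move? Partner A has given up 0.11 e of charge at the transition state, and partner B has taken up 0.11 e of charge at the transition state. Look at the orbitals as well: the gap from the HOMO of partner B to the LUMO of partner A at B3LYP-D3(BJ)/def2-SVP, 5.4 eV, is larger than the gap from the HOMO of partner A to the LUMO of partner B at B3LYP-D3(BJ)/def2-SVP, 4.5 eV.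

Now the energies. The level is B3LYP-D3(BJ)/def2-SVP in the gas phase, the energies are given in electronic energy and a barrier is counted from the separated molecules, unless something else is named. What does the bending cost, and how high is the barrier? The 26.9 kcal/mol of electronic energy to distort partner A, the 14.9 kcal/mol of electronic energy to distort partner B and the electronic interaction energy of -21.4 kcal/mol between them add up to the barrier of 20.4 kcal/mol in electronic energy above the separated molecules at B3LYP-D3(BJ)/def2-SVP in the gas phase. And where does the step end? The calculation arrives at a -6.1 kcal/mol reaction energy at B3LYP-D3(BJ)/def2-SVP in the gas phase, in electronic energy, between the separate, relaxed molecules of the two sides.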